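Which bonds have to be made and broken here, label by label? Take the reaction as drawn: `CC[C:1]#[N+:8][N-:2]C.FC(F)(F)[C:3]#[CH:9]>>CC[c:1]1[n:8][n:2](C)[c:3](C(F)(F)F)[cH:9]1`. The step drawn here, read from left to right, is a 1,3-dipolar cycloaddition of a nitrile imine to an alkyne.

Start with the molecule on the left. Its reacting part is a chain of three atoms, C1, N8 and N2. C1 carries an ethyl group and is joined to N8 by a triple bond. N8 bears a formal positive charge and no substituent. N2 bears a formal negative charge and a methyl group, and a single bond joins it to N8 as drawn. What about its partner? It is a terminal alkyne: C3 and C9 are joined by a triple bond, C3 carries the trifluoromethyl group, and C9 carries the one hydrogen.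

Now the bonds you have to make. There are two, and each joins an end of the nitrile imine to an end of the alkyne. C1-C9 forms, so the carbon with the ethyl group meets the carbon with the hydrogen. N2-C3 forms, so the nitrogen with the methyl group meets the carbon with the trifluoromethyl group. And what has to be broken? No bond comes apart entirely in this drawing. In a Kekulé drawing of the product, C1-N8 drops to a double bond, and C9-C3 drops to a double bond as well.

What do you get? A neutral pyrazole: a new five-membered ring with no formal charges left on N8 or N2.

Electronic energies in the gas phase, barriers from the complex of the two partners; both levels on geometries from B3LYP-D3(BJ)/def2-SVP. The two molecules first bind to a complex that lies 6.0 kcal/mol below them at B3LYP-D3(BJ)/def2-SVP; the saddle point lies above that complex and 1.6 kcal/mol below the separated molecules: hence the barriers here count from the complex. The depth of the complex is no sharp number here: in a double-zeta basis close partners borrow each other's basis functions, and that lowers both the complex and the transition state by a few kcal/mol against the separated molecules. 4.4 kcal/mol at B3LYP-D3(BJ)/def2-SVP, 6.1 kcal/mol at ωB97M-V/def2-TZVP: this step's barrier moves by +1.7 kcal/mol between the two. For that change the class's median is +1.8 kcal/mol over 153 steps computed alike; eight of ten lie between +0.7 kcal/mol and +2.9 kcal/mol; this step lies inside that span. Add the class's median to a barrier at B3LYP-D3(BJ)/def2-SVP: in eight of ten or more of these steps the sum lay within 1.1 kcal/mol of the barrier at ωB97M-V/def2-TZVP; on a next step of the class allow for as much. For this step too the sum came within the allowance: 6.2 kcal/mol, 0.1 kcal/mol from its barrier at ωB97M-V/def2-TZVP; taken as it is, the barrier at B3LYP-D3(BJ)/def2-SVP misses that at ωB97M-V/def2-TZVP by 1.7 kcal/mol; this step is one of the 153 steps counted.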